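The groups on the reacting atoms can be read straight from the reaction as drawn, `N#CC[N:6]=[N+:4]=[N-:8].CC[C:3](C)=[CH2:5]>>CC[C@@:3]1(C)[N:6](CC#N)[N:4]=[N:8][CH2:5]1`.

As drawn, from left to right, this step is a 1,3-dipolar cycloaddition of an azide to an alkene.

What does the azide bring to the reacting atoms? Its three nitrogens form a chain, N6, N4, N8. N6 carries the cyanomethyl group, a methylene carbon that bears the cyano group. N4, in the middle of the chain, has a formal plus charge. N8, at the end of the chain, has a formal minus charge and carries no group at all. The cyanomethyl group is drawn unchanged on both sides of the arrow.

What does the alkene bring? Its double bond joins C3 and C5. C3 carries a methyl group and an ethyl group and has no hydrogen. C5 is a methylene end with two hydrogens and no other group.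

Which atoms of the two molecules become bonded? N6, the nitrogen with the cyanomethyl group, is joined to C3, the carbon with the methyl and ethyl groups: N6-C3 forms. N8, the bare end of the chain, is joined to C5, the methylene end: N8-C5 forms. Two bonds form in the same step.

What becomes of the bonds already present? N6-N4 drops to a single bond, and C3-C5 drops to a single bond. Between N4 and N8 a double bond is drawn on both sides of the arrow. As drawn, no bond breaks and no atom leaves.

What is new in the product? It is a five-membered ring with no formal charges. C3 now bears four different substituents and is a stereocentre, drawn as one mirror form.

B3LYP-D3(BJ)/def2-SVP for energies, geometries and harmonic frequencies alike, ideal gases at 298.15 K and 1 atm each; in this class two molecules meet at the saddle point, and barriers count from the separated molecules. Added here are the changes in zero-point energy and thermal enthalpy and the entropy term, which is minus the temperature times the change in entropy. In electronic energy 11.9 kcal/mol, in free energy 25.6 kcal/mol: this reaction's correction comes to +13.7 kcal/mol. By itself the entropy term is +13.2 kcal/mol: two molecules that moved freely are one unit at the saddle point, and that motion is now vibration. In the 470 reactions counted for this class the median correction is +13.9 kcal/mol, four in five from +12.9 kcal/mol to +15.1 kcal/mol; here it lies inside that range. A margin of 1.2 kcal/mol around the electronic barrier plus 13.9 kcal/mol took in at least four in five of these reactions: keep it for a further reaction. 11.9 kcal/mol plus 13.9 kcal/mol makes 25.8 kcal/mol; computed: 25.6 kcal/mol; the gap, 0.2 kcal/mol, lies inside the margin.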